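Reading `C[C:5]#[N+:4][O-:7].C1CC1[C:6]#[CH:2]>>C[c:5]1[n:4][o:7][c:6](C2CC2)[cH:2]1` from left to right, two bonds have to be made: C5-C2, which joins the carbon C5 that carries the methyl group to the terminal alkyne carbon C2, and O7-C6, which joins the oxygen O7 to the alkyne carbon C6 that carries the cyclopropyl ring. No atom leaves either molecule. The chain of C5, N4 and O7 and the pair C2 and C6 close up into one ring of five atoms, with N4 between C5 and O7. C5-N4 and C2-C6 are drawn as triple bonds on the left and stand as ring bonds on the right. On the left, N4 bears a formal positive charge and O7 a formal negative charge; the product as drawn carries no formal charge on either atom. On the ring of the product, C5 keeps the methyl group, C6 keeps the cyclopropyl ring and C2 keeps its one hydrogen.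

As drawn, from left to right, this step is a 1,3-dipolar cycloaddition of a nitrile oxide to an alkyne.

The saddle point of this step and the minima on both sides were optimised at B3LYP-D3(BJ)/def2-SVP, and at that saddle point the reacting atoms form a ring of five atoms. Each other level here is a single point on those structures. What does exchanging the basis set alone do to the barrier? What does exchanging both functional and basis set do? And what barrier stands at each level?

The setting, unless another is named: electronic energy, B3LYP-D3(BJ)/def2-SVP, the gas phase, with a barrier measured from the separated molecules. For the exchange of the basis set alone, with B3LYP-D3(BJ)/def2-SVP as the reference, B3LYP-D3(BJ)/6-31G(d)//B3LYP-D3(BJ)/def2-SVP gives a barrier, counted from the separated molecules, that is 1.8 kcal/mol lower, in electronic energy in the gas phase. For the exchange of both functional and basis set, with B3LYP-D3(BJ)/def2-SVP as the reference, PBE0-D3(BJ)/def2-TZVP//B3LYP-D3(BJ)/def2-SVP gives a barrier, counted from the separated molecules, that is 1.7 kcal/mol higher, in electronic energy in the gas phase.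

Now the barriers themselves, beginning with the level of the geometry. The calculation assigns the saddle point a barrier of 11.2 kcal/mol in electronic energy above the separated molecules at B3LYP-D3(BJ)/def2-SVP in the gas phase. The single point with the exchanged basis set assigns it a barrier of 9.4 kcal/mol in electronic energy above the separated molecules at B3LYP-D3(BJ)/6-31G(d)//B3LYP-D3(BJ)/def2-SVP in the gas phase. The single point with both exchanged assigns it a barrier of 12.9 kcal/mol in electronic energy above the separated molecules at PBE0-D3(BJ)/def2-TZVP//B3LYP-D3(BJ)/def2-SVP in the gas phase.

What of the two ends of the path, the separated starting molecules and the ring product? The level of the geometry gives the step a -82.9 kcal/mol reaction energy in electronic energy between the separate, relaxed molecules of the two sides at B3LYP-D3(BJ)/def2-SVP in the gas phase. The single point with the exchanged basis set gives it a -86.9 kcal/mol reaction energy in electronic energy between the separate, relaxed molecules of the two sides at B3LYP-D3(BJ)/6-31G(d)//B3LYP-D3(BJ)/def2-SVP in the gas phase. The single point with both exchanged gives it a -86.5 kcal/mol reaction energy in electronic energy between the separate, relaxed molecules of the two sides at PBE0-D3(BJ)/def2-TZVP//B3LYP-D3(BJ)/def2-SVP in the gas phase.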